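Which bonds have to be made and broken in `CO[C:9]1=[N:2][C@H:3](c2cc(F)cc(F)c2)[CH2:7]1>>CO[C:9](/[N:2]=[CH:3]/c1cc(F)cc(F)c1)=[CH2:7]`?

As drawn, from left to right, this step is a four-electron ring opening of a 1-azetine.

The one bond to break is C7-C3, a single bond of the four-membered ring. Every other change lies between atoms that are already bonded to each other, and no bond between separate atoms has to be made. C7-C9 and N2-C3 are single bonds in the ring, and each rises to a double bond. C9-N2 is the ring's double bond, and it drops to a single bond.

Now let us see what sits on those atoms in the reactant. The ring runs C9, N2, C3, C7 and back to C9. C9 carries a methoxy group through its oxygen. N2 carries nothing beyond its two ring neighbours. C3 carries one hydrogen and a phenyl ring with a fluorine atom on each of the two meta positions, and it is the stereocentre of the molecule as drawn. C7 is a methylene carbon, bonded to C3 and C9.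

With C7-C3 broken, the ring is open and the product is a chain of those same four atoms. C7 is now a methylene end, doubly bonded to C9, which still carries the methoxy group. C3 is doubly bonded to N2 and carries its hydrogen and the difluorophenyl group, and its stereocentre is gone. As drawn, the difluorophenyl group and C9 stand on opposite sides of the N2-C3 double bond.

Counted from the reactant at its lowest located minimum: electronic energies, gas phase, geometries from B3LYP-D3(BJ)/def2-SVP throughout. Between B3LYP-D3(BJ)/def2-SVP and B3LYP-D3(BJ)/def2-TZVP this step's barrier moves by -1.1 kcal/mol: from 29.5 kcal/mol to 28.4 kcal/mol. In its class, 328 steps computed alike, the same change comes to -1.3 kcal/mol in the median and to between -1.7 kcal/mol and -0.7 kcal/mol in eight of ten: this step lies inside that span. A next step of this class computed alike: its barrier at B3LYP-D3(BJ)/def2-SVP plus the class's median, give or take 0.6 kcal/mol, is what to expect at B3LYP-D3(BJ)/def2-TZVP: it held in eight of ten or more of these steps. For this step too the sum came within the allowance: 28.2 kcal/mol, 0.2 kcal/mol from its barrier at B3LYP-D3(BJ)/def2-TZVP.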